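`C[C:9](=[O:7])[C:6](c1cccnc1)=[C:2]=[O:1].CO[C:3]#[CH:4]>>CO[c:3]1[o:7][c:9](C)[c:6](-c2cccnc2)[c:2](=[O:1])[cH:4]1`

`COC[C:6](=[C:2]=[O:1])[C:9](C)=[O:7].CO[C:3]#[CH:4]>>COC[c:6]1[c:2](=[O:1])[cH:4][c:3](OC)[o:7][c:9]1C`

Each of the two reactions drawn here, read from left to right, is a [4+2] cycloaddition of an alpha-oxoketene with an alkyne to a 4H-pyran-4-one.

The 3-pyridyl member and the methoxymethyl member share the same alkyne and the same reacting framework. The alkyne carries a methoxy group on C3 and a hydrogen on C4. Its partner in each member is a ketene bearing an acetyl group. C2 is the central ketene carbon, double-bonded to O1 and to C6. C6 is singly bonded to C9, the acetyl carbon, which carries a methyl group and is double-bonded to O7. The chain O7, C9, C6, C2 is the unit that meets the two alkyne carbons.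

In both members, two bonds form: O7-C3 and C2-C4. No bond breaks as drawn. In the same step, O7-C9 drops to a single bond, C9-C6 rises to a double bond, C6-C2 drops to a single bond, and C3-C4 drops to a double bond.

The one change is the group on C6. The 3-pyridyl member has a pyridine ring there, joined through a carbon beta to the ring nitrogen. The methoxymethyl member has a methylene carbon there, bearing a methoxy group. C6 forms no new bond of its own; it stands directly next to C2, where C2-C4 forms.

Each product is a pyranone, a six-membered ring with one oxygen. O7 is the ring oxygen, and the ring runs on through C3, C4, C2, C6 and C9. O1 is the ketone oxygen on C2, and C3 keeps its methoxy group.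

All barriers here are electronic energies in the gas phase; a gap is called only where it is larger than 1.0 kcal/mol; the energies at both levels rest on the geometries optimised at B3LYP-D3(BJ)/def2-SVP; the zero of both barriers is the separated molecules.

At B3LYP-D3(BJ)/def2-SVP one finds a barrier of 5.6 kcal/mol for the 3-pyridyl member and of 4.3 kcal/mol for the methoxymethyl member: the two lie 1.3 kcal/mol apart, and the methoxymethyl member has the lower barrier.

At ωB97M-V/def2-TZVP, the 3-pyridyl member has a barrier of 11.0 kcal/mol and the methoxymethyl member one of 10.7 kcal/mol; at 0.3 kcal/mol apart the two are too close to call.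

From B3LYP-D3(BJ)/def2-SVP to ωB97M-V/def2-TZVP the 3-pyridyl member's barrier moves by +5.4 kcal/mol and the methoxymethyl member's by +6.4 kcal/mol: the gap (the methoxymethyl member's barrier less the 3-pyridyl member's) goes from -1.3 kcal/mol to -0.3 kcal/mol and so moves by 1.0 kcal/mol.

Across 299 counted pairs of 216 reactions in this class, a gap moves by 0.5 kcal/mol in the median where a barrier moves by 7.6 kcal/mol (sizes alone), and by 0.9 kcal/mol or less in eight pairs of ten; of the 196 pairs whose gap is called at B3LYP-D3(BJ)/def2-SVP, the order at ωB97M-V/def2-TZVP is the same in 168, the reverse in none and too close to call in 28; this pair is among those counted.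

Should a further pair of this class come up, the gap at ωB97M-V/def2-TZVP is estimated as the gap at B3LYP-D3(BJ)/def2-SVP, plus or minus 0.9 kcal/mol in eight cases of ten; a barrier by itself moves by 7.6 kcal/mol in the median, at least twice as far as a gap (0.5 kcal/mol); none of these numbers says how accurate either level is.

This pair's gap moves by 1.0 kcal/mol, beyond the allowance of 0.9 kcal/mol; the order of the two is called at B3LYP-D3(BJ)/def2-SVP and too close to call at ωB97M-V/def2-TZVP.

How often such an estimate holds was counted on some computed cases of the class; for further cases it may hold less often.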